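The step as drawn is `CC(=O)OC[C:5]1=[CH:9][CH:7]=[CH:3][C@:1]1(C)[CH:2]=O>>CC(=O)OC[C@@:5]1([CH:2]=O)[CH:9]=[CH:7][CH:3]=[C:1]1C`. Start with what sits on the reacting atoms. In the reactant, `CC(=O)OC[C:5]1=[CH:9][CH:7]=[CH:3][C@:1]1(C)[CH:2]=O`, C1 is the one ring carbon without a double bond, and it carries a methyl group and a formyl group, whose carbon is C2. With the ring neighbours C5 and C3 counted in, C1 has four carbon partners and is a stereocentre as drawn. Next to it, C5 is a ring carbon in a double bond, and it carries an acetoxymethyl group: a methylene joined through oxygen to the acetyl part of an ester. The ring carbons C9, C7 and C3 each bear one hydrogen and no other group. Going round the ring, the order is C1, C5, C9, C7, C3 and back to C1.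

Both molecules are built on a five-membered carbon ring with two double bonds. In the product, `CC(=O)OC[C@@:5]1([CH:2]=O)[CH:9]=[CH:7][CH:3]=[C:1]1C`, the formyl group stands on C5, beside the acetoxymethyl group, and C5 is now the stereocentre with four carbon partners. C1 keeps its methyl group and now lies in a ring double bond.

The step drawn here, read from left to right, is a [1,5]-sigmatropic shift of an acyl group around a cyclopentadiene ring.

Now the bonds, one at a time. The formyl carbon C2 starts on C1 and ends on C5, its neighbouring ring atom. The bond C2-C5 forms. The bond C2-C1 breaks. These are the only two sigma bonds that change, one made and one lost. The remaining changes all lie in the ring. The bond C5-C9 drops to a single bond, and C7-C3 drops to a single bond. The bond C1-C3 rises to a double bond, and C9-C7 rises to a double bond. The two double bonds of the ring therefore move by one position each, and the ring keeps its five atoms.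

The formyl group travels whole, with its hydrogen and its oxygen still on C2. The methyl group stays on C1, and the acetoxymethyl group stays on C5.

A bond's progress is the share made of its change in Wiberg bond order from end to end of the path; the energies, electronic, in the gas phase, at B3LYP-D3(BJ)/def2-SVP, count from the minimum at the reactant end of the path.

20.0 kcal/mol up to the saddle point, -2.4 kcal/mol from end to end of the path.

The saddle point in numbers: C2-C5 1.95 Å (bond order 0.39) and C2-C1 1.94 Å (bond order 0.40).

There the two forming and breaking bonds have come 49% of their way on the mean; in its class, 97 steps computed alike, the median is 50% and eight of ten lie between 48% and 52%: this step lies at the lower edge of that span, within a point of its end.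

Of these steps the half with a reaction energy of -1.7 kcal/mol or under has its saddle points at a median of 49%, the other half at 50%: within a point of each other: in this class the two halves do not part; this step is of the half with the lower reaction energies.

Over 116 classes computed alike the classes' saddle points lie at a median of 27% in the most downhill third of the classes, by their median reaction energies (-107.7 kcal/mol to -31.9 kcal/mol), of 40% in the middle third and of 51% in the third at the uphill end (-6.0 kcal/mol to +37.8 kcal/mol); this step's class, at -1.7 kcal/mol, stands in the last third; for related steps textbooks know this direction, the more downhill the earlier the saddle point, as the Hammond postulate.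

A next step of this step's class has 2 points to allow for around the class's median: eight of ten or more of its steps keep within that.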